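Notes to self. Start with the ring: the bonds change in a ring of five atoms, and the reaction as drawn lays them out: `C/[N+:7]([CH2-:5])=[CH:1]/C.CCO[C:4]#[CH:6]>>CCO[C:4]1=[CH:6][C@@H:1](C)[N:7](C)[CH2:5]1`. The step drawn here, read from left to right, is a 1,3-dipolar cycloaddition of an azomethine ylide to an alkyne.

Going round the ring, beginning with the left-hand molecule: C1 carries a methyl group and a hydrogen and is double-bonded to N7. N7 carries the positive formal charge and a methyl group of its own, and it is also bonded to C5. C5 is the methylene end, with the negative formal charge. The other molecule brings C4 and C6: C4 carries the ethoxy group, C6 carries a hydrogen, and a triple bond joins the two.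

So closing the ring means joining C1 to C6 and C5 to C4. Two bonds form, C1-C6 and C5-C4. C1-N7 drops to a single bond. C6-C4 is drawn triple on the left and double on the right, with the ethoxy group still on C4. C5 keeps its two hydrogens, and C1 and C6 keep one each. On the right no formal charge stands anywhere: N7 is a neutral ring nitrogen with its methyl group, and C1 is drawn as a stereocentre next to it. The ring on the right has five members: N7, C1, C6, C4, C5. That puts the methyl-bearing C1 next to C6, and the ethoxy-bearing C4 next to C5.

Now the numbers need their ground rules. For the energies, unless something else is named, barriers are counted from the complex of the two partners and given in electronic energy, in the gas phase, at B3LYP-D3(BJ)/def2-SVP. The charges are IAO charges and the bond orders are of Wiberg's kind, in the IAO basis.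

The path has a single stage. Where on the way does the transition state lie? The transition state lies at 22% of the stretch of the path in which the bonds change. How far have the bond changes come at that point? Judged by how far the bond changes have come at the transition state, 17% on average (under 40% early, over 60% late), the transition state is early; the per cent of the stretch says where it lies on the way, which is another measure. How high does it stand? The calculation gives a barrier of 3.1 kcal/mol above the complex of the two partners, in electronic energy at B3LYP-D3(BJ)/def2-SVP in the gas phase. Beside it stands a barrier of 4.4 kcal/mol above the complex of the two partners, in electronic energy at ωB97M-V/def2-TZVP//B3LYP-D3(BJ)/def2-SVP in the gas phase.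

Now look at C1 and C6, and at C5 and C4. 25% of the way along the stretch of the path in which the bonds change, the electronic energy at B3LYP-D3(BJ)/def2-SVP in the gas phase lies 3.0 kcal/mol above the complex of the two partners; C1-C6 measures 2.71 Å (bond order 0.18), C5-C4 measures 2.33 Å (0.25). Same atoms again, C1 with C6 and C5 with C4, on the way on. 75% of the way along that stretch, the energy lies at -41.2 kcal/mol; C1-C6 measures 2.11 Å (bond order 0.74), C5-C4 measures 1.60 Å (0.92). At 75% of that stretch the path is not yet at its end: the energy there lies 47.2 kcal/mol above the minimum at the product end of the path. The optimised structures give a -88.4 kcal/mol reaction energy between the minima at the two ends of the path, in electronic energy at B3LYP-D3(BJ)/def2-SVP in the gas phase.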